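`COc1ccc([S@@:1](=[O:8])[CH:4](C)[CH3:2])cc1>>COc1ccc([S:1][OH:8])cc1.C[CH:4]=[CH2:2]`

`COC(=O)c1ccc([S@@:1](=[O:8])[CH:4](C)[CH3:2])cc1>>COC(=O)c1ccc([S:1][OH:8])cc1.C[CH:4]=[CH2:2]`

One class holds both reactions shown: taken from left to right as drawn, either one is a sulfoxide syn elimination.

The single change between the two structures is the substituent on the ring: a methoxy group in the methoxy member, a methoxycarbonyl group in the methoxycarbonyl member. The methoxy group is joined to the ring through its oxygen, the methoxycarbonyl group through its carbonyl carbon. In both members, one molecule stands on the left-hand side, an aryl sulfoxide. Its sulfur S1 bears the ring, the oxygen O8 and the carbon C4 of an isopropyl group, and C2 is one of the two methyl carbons on C4, with H2 among its hydrogens. Two molecules stand on the right-hand side: an aryl sulfenic acid, with the chain ring-S1-O8-H2, and propene, which contains C4 and C2. The bond H2-O8 is new on the right-hand side. H2-C2 breaks, C4-S1 breaks, S1-O8 drops to a single bond, and C2-C4 rises to a double bond. The changed group stands on none of the atoms whose bonds change and next to none of them. On the left-hand side it sits on the ring carbon para to the carbon bearing S1, and on the right-hand side it has that same place in the sulfenic acid. Propene bears neither group.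

In the solvent model no structure is relaxed again: reactants and products stand as optimised in the gas phase; a reaction energy is, for both members, the difference between the separate, relaxed molecules of the two sides, left-hand side subtracted from right-hand side; two reaction energies within 1.0 kcal/mol of each other are too close to call; otherwise the more negative one is named as the lower; what is compared throughout is the electronic reaction energy at B3LYP-D3(BJ)/def2-SVP.

For the reaction energy in the gas phase the calculation returns 14.8 kcal/mol for the methoxy member and 12.7 kcal/mol for the methoxycarbonyl member: a difference of 2.1 kcal/mol, and the methoxycarbonyl member lies lower.

In a conductor-like polarizable continuum model of toluene, 15.0 kcal/mol is computed as the reaction energy of the methoxy member, 12.6 kcal/mol as that of the methoxycarbonyl member; the two differ by 2.4 kcal/mol, with the methoxycarbonyl member the lower.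

The difference, the methoxycarbonyl member's reaction energy less the methoxy member's, is what a formal exchange would cost or give: the methoxycarbonyl member's reaction forwards together with the methoxy member's backwards.

On going from the gas phase to the conductor-like model of toluene the reaction energy of the methoxy member shifts by +0.2 kcal/mol, the one of the methoxycarbonyl member by -0.1 kcal/mol; that takes the difference from -2.1 kcal/mol to -2.4 kcal/mol: a change of 0.3 kcal/mol.

Within the class (74 counted pairs from 69 reactions), 0.5 kcal/mol is the median size of a difference's change, 0.3 kcal/mol that of a reaction energy's shift; in eight pairs out of ten the change is 0.9 kcal/mol or less; 47 pairs can be ranked in the gas phase, and in the conductor-like model of toluene the ranking is unchanged in 44, reversed in none and lost, as too close, in 3; that count includes this pair.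

On a further pair from this class, no correction is applied: the difference in the gas phase is taken over in the conductor-like model of toluene, and eight times out of ten that misses by 0.9 kcal/mol or less; of the 47 ranked pairs the ranking survives in 44; here the difference is no steadier than a single reaction energy, whose median shift is 0.3 kcal/mol against 0.5 kcal/mol; what is measured is the change of medium, not the error of the continuum model.

Carried over unchanged, this pair's difference would be off by 0.3 kcal/mol, within the 0.9 kcal/mol allowed; the methoxycarbonyl member stays the lower member, in the gas phase and in the conductor-like model of toluene.

How often such an estimate holds was counted on some computed cases of the class; for further cases it may hold less often.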